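The forecaster could see no number of any calculation. It could see the structures and the bonds that change, and a sceptic should begin by asking what those alone can tell. The step as drawn is `CS(=O)(=O)[N:2]=[N+:3]=[N-:5].CC(C)[C:1]#[C:7]C>>CC(C)[c:1]1[n:2](S(C)(=O)=O)[n:3][n:5][c:7]1C`.

The step drawn here, read from left to right, is a 1,3-dipolar cycloaddition of an azide to an alkyne.

Partner A is `CS(=O)(=O)[N:2]=[N+:3]=[N-:5]`, which bears N2, N3 and N5, and partner B is `C[C:7]#[C:1]C(C)C`, which bears C1 and C7.

The sulfonyl group is bonded to N2, and the chain of nitrogens runs from N2 through N3 to N5. In partner B, C1 carries the isopropyl group and C7 carries the methyl group. The new bonds are N2-C1 and N5-C7. The product is a five-membered ring of three nitrogens and two carbons.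

What has to be known? How high is the barrier, how long are the two new bonds at the saddle point, and how far has the ring come there? The structures alone can offer only reasoned guesses on each of these.

The forecaster reasoned that the free-energy barrier should stand above the electronic one because two molecules would lose translational and rotational freedom. It also expected the meeting of the isopropyl and sulfonyl groups to add to that barrier. The forecaster reasoned that the sulfonyl group would lower the empty orbital of partner A and that the filled orbital of partner B would donate into it. It reasoned that N5 should then engage C7 the more tightly at the saddle point. The forecaster thought the approach of N2 to the isopropyl-bearing C1 would be the more encumbered contact, and it expected N2-C1 to be the longer of the two forming bonds. The forecaster judged that the transition state would be central.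

Now the calculation, and one convention has to stand before its energies: energies are given in free energy (low modes after Grimme, 1 M) at ωB97M-V/def2-TZVP//B3LYP-D3(BJ)/def2-SVP in the gas phase and a barrier is counted from the separated molecules, unless something else is named.

What do the two molecules bring to the meeting? Partner A offers the HOMO of partner A at -8.2 eV at B3LYP-D3(BJ)/def2-SVP and the LUMO of partner A at -2.1 eV at B3LYP-D3(BJ)/def2-SVP. Partner B offers the HOMO of partner B at -6.8 eV at B3LYP-D3(BJ)/def2-SVP and the LUMO of partner B at 1.2 eV at B3LYP-D3(BJ)/def2-SVP. Which pairing of filled and empty orbitals lies closer? The gap from the HOMO of partner A to the LUMO of partner B at B3LYP-D3(BJ)/def2-SVP, 9.4 eV, is larger than the gap from the HOMO of partner B to the LUMO of partner A at B3LYP-D3(BJ)/def2-SVP, 4.7 eV.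

Next, the two ends of the step and what stands between them. Between the two sides the calculation has a reaction energy of -46.3 kcal/mol in free energy (low modes after Grimme, 1 M) between the separate, relaxed molecules of the two sides at ωB97M-V/def2-TZVP//B3LYP-D3(BJ)/def2-SVP in the gas phase. Is there a single saddle point between them, or something more involved? Along the path the bonds change in one stage. That saddle point carries a single imaginary frequency of 328i cm-1. Which bond does this mode chiefly stretch? Of the stretching of the two forming bonds in the imaginary mode, N2-C1 makes up 22%, and of the stretching of the two forming bonds in the imaginary mode, N5-C7 makes up 78%.

How high is the climb? The calculation arrives at a barrier of 31.0 kcal/mol in free energy (low modes after Grimme, 1 M) above the separated molecules at ωB97M-V/def2-TZVP//B3LYP-D3(BJ)/def2-SVP in the gas phase.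

The blind forecast of 29.0 kcal/mol for the barrier in free energy (low modes after Grimme, 1 M) above the separated molecules at ωB97M-V/def2-TZVP//B3LYP-D3(BJ)/def2-SVP in the gas phase proved 2.0 kcal/mol too low, which counts as a hit.

The next question concerns the distances across which the new bonds are forming. The optimised structure has N2-C1 at 2.31 Å at the transition state.

The forecast of 2.30 Å for N2-C1 proved 0.01 Å too short, which counts as a hit.

For the second new bond the same structure has N5-C7 at 2.12 Å.

The forecast of 2.17 Å for N5-C7 proved 0.05 Å too long, which counts as a hit.

For scale, the finished ring has N2-C1 at 1.38 Å at the product end of the path and N5-C7 at 1.37 Å.

Distances are one measure, and a sceptic will want a second one that speaks of the electrons shared between the atoms. Here the terms need fixing: by bond order is meant the Wiberg bond order in the IAO basis, by charge the IAO charge, at B3LYP-D3(BJ)/def2-SVP.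

How much of each new bond exists at the saddle point? The calculation has a bond order of 0.20 for N2-C1 at the transition state and a bond order of 0.32 for N5-C7. And what remains of the bonds that the two partners bring along? At the saddle point the structure keeps a bond order of 2.12 for N3-N5 and a bond order of 2.46 for C1-C7.

Has charge moved between the molecules by then? Partner A has taken up 0.15 e of charge at the transition state, and partner B has given up 0.15 e of charge at the transition state. Atom by atom, the reacting carbon C1 opens with a charge of -0.07 e on C1 at the reactant end of the path and stands at a charge of 0.01 e on C1 at the transition state. Its neighbour C7 opens with a charge of -0.08 e on C7 at the reactant end of the path and stands at a charge of -0.05 e on C7 at the transition state.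

One question remains: where on the way from the two molecules to the ring does the saddle point lie? N2-C1 has covered 17% of the way to its product bond order, and N5-C7 has covered 24% of the way to its product bond order. The two forming bonds have made 20% of their change in bond order on average.

The blind forecast that the transition state would be central does not hold: this is an early transition state.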